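Faced with `COC(=O)C[C:5]1=[CH:9][C@@H:4](C)[C:2](=[O:1])[CH2:3]1>>COC(=O)C[C:5](/[CH:9]=[CH:4]/C)=[CH2:3].[C-:2]#[O+:1]`, the forecaster thought at once of the carbonyl carbon C2 leaving the ring with its oxygen O1 as carbon monoxide. As drawn, from left to right, this step is a cheletropic loss of carbon monoxide from a cyclic ketone to a diene. The reactant is a five-membered cyclic ketone. Its ring runs from the carbonyl carbon C2 through the methylene carbon C3 to C5, on to C9 and C4, and back to C2. C5 and C9 share the ring double bond. C4 carries a methyl group, and C5 carries a side chain made of one methylene group and an ester group. Both bonds from C2 to the ring, C4-C2 and C3-C2, break in this step. In the open chain, C4-C9 rises to a double bond, C5-C3 rises to a double bond and C9-C5 drops to a single bond, so that C3, C5, C9 and C4 make up a conjugated diene; in the departing carbon monoxide, C2-O1 rises to a triple bond.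

The forecaster reasoned that two strong carbon-carbon single bonds would have to stretch considerably before the conjugation of the diene and the stability of carbon monoxide could compensate. It judged the step a demanding one. The methyl group should make the difference between the two breaking bonds. The forecaster thought that C4-C2 should loosen more readily than the bond from the unsubstituted methylene C3. The methyl group on C4 was thought to support the allylic character developing at that carbon. The forecaster expected an uneven transition state with C4-C2 the longer of the two bonds. Both bonds should be stretched beyond a normal single bond and still short of the separation of free fragments. The forecaster reasoned that the endothermic balance and the height of the barrier would push the transition state toward the middle of the path, and it concluded that the transition state would be central.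

The path has a single stage. Its crest carries a single imaginary frequency of 501i cm-1. Of the stretching of the two breaking bonds in the imaginary mode, C3-C2 makes up 63%. How far have the two ring bonds stretched? The optimised geometries have, for the bond to the methyl-bearing carbon, C4-C2 measuring 1.54 Å at the reactant end of the path and C4-C2 measuring 2.16 Å at the transition state. The forecast of 2.28 Å for C4-C2 was 0.12 Å too long, which counts as a hit. For the bond to the methylene carbon, the corresponding pair is C3-C2 measuring 1.53 Å at the reactant end of the path and C3-C2 measuring 2.05 Å at the transition state. The forecast of 2.10 Å for C3-C2 was 0.05 Å too long, which counts as a hit.

Distance is one measure and bond order another. In the next figures, charges are IAO charges and bond orders are Wiberg bond orders in the IAO basis, at B3LYP-D3(BJ)/def2-SVP. The two ring bonds appear as C4-C2 with a bond order of 0.38 at the transition state and C3-C2 with a bond order of 0.45. The bond order of C4-C2 at the transition state, 0.38, is smaller than that of C3-C2, 0.45. The three bonds of the diene chain appear as C4-C9 with a bond order of 1.41 at the transition state, C5-C3 with a bond order of 1.37 and C9-C5 with a bond order of 1.39. The carbonyl group shows C2-O1 with a bond order of 2.22. Charge moves as well. The carbonyl carbon shows a charge of 0.39 e on C2 at the reactant end of the path beside a charge of 0.20 e on C2 at the transition state. The methyl-bearing carbon shows a charge of -0.15 e on C4 at the reactant end of the path beside a charge of -0.10 e on C4 at the transition state. The methylene carbon shows a charge of -0.31 e on C3 at the reactant end of the path beside a charge of -0.28 e on C3 at the transition state. How much of the change in bond order has been covered? C4-C2 stands at 60% of its change in bond order, and C3-C2 stands at 54% of its change in bond order. On average the two breaking bonds stand at 57% of their change in bond order. On the position along the path, the blind forecast that the transition state would be central holds: the transition state is central.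

What remains is the height of the crest and the balance of the step. Barriers are counted from the minimum at the reactant end of the path; unless something else is named they are given in electronic energy, in the gas phase, at ωB97X-D/def2-TZVP//B3LYP-D3(BJ)/def2-SVP. The balance of the step comes to a reaction energy of 26.9 kcal/mol in electronic energy between the minima at the two ends of the path at ωB97X-D/def2-TZVP//B3LYP-D3(BJ)/def2-SVP in the gas phase. The surrounding medium enters as a shift. Going from the gas phase to a conductor-like polarizable continuum model of toluene at B3LYP-D3(BJ)/def2-SVP, in electronic energy, raises the barrier, counted from the reactant at its lowest located minimum, by 1.2 kcal/mol. Going from the gas phase to a conductor-like polarizable continuum model of acetonitrile at B3LYP-D3(BJ)/def2-SVP, in electronic energy, raises the barrier, counted from the reactant at its lowest located minimum, by 2.2 kcal/mol. On the geometries optimised at B3LYP-D3(BJ)/def2-SVP, the saddle point's and those of the minima on both sides, the barrier in electronic energy above the minimum at the reactant end of the path in the gas phase comes to 50.3 kcal/mol at B3LYP-D3(BJ)/def2-SVP, 50.7 kcal/mol at B3LYP/6-31G(d), 51.2 kcal/mol at M06-2X/6-311+G(d,p), 53.6 kcal/mol at ωB97M-V/def2-TZVP and 55.9 kcal/mol at ωB97X-D/def2-TZVP. The blind forecast of 52.0 kcal/mol for the barrier in electronic energy above the minimum at the reactant end of the path at ωB97X-D/def2-TZVP//B3LYP-D3(BJ)/def2-SVP in the gas phase was 3.9 kcal/mol too low.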